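Which bonds change in `O=[S@:7](C1CCCC1)[O:6][CH2:8][CH:9]=[CH2:4]>>O=[S:7](C1CCCC1)([CH2:4][CH:9]=[CH2:8])=[O:6]`, and how far apart do the barriers of this step lie in two kinds of calculation?

Let us take the structures slowly, starting at the reacting atoms. In the reactant `[CH2:4]=[CH:9][CH2:8][O:6][S@:7](=O)C1CCCC1`, S7 carries a doubly bonded oxygen, a cyclopentyl ring and O6. O6 is the link to the allyl chain: it is bonded to the methylene carbon C8, C8 is bonded to C9, which bears one hydrogen, and C9 is joined by a double bond to the terminal methylene carbon C4.

The step drawn here, read from left to right, is a [2,3] rearrangement of an allyl sulfinate to an allyl sulfone.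

The C8-O6 bond breaks, and C4-S7 forms as a new bond. In the same step, C4-C9 drops to a single bond, C9-C8 rises to a double bond, and O6-S7 rises to a double bond. At the saddle point the reacting atoms S7, O6, C8, C9 and C4 form a ring of five atoms. In the product `[CH2:8]=[CH:9][CH2:4][S:7](=O)(=[O:6])C1CCCC1`, S7 bears two doubly bonded oxygens and the new neighbour C4, and C8 is now a terminal methylene carbon.

Gas phase, electronic energies, barriers from the reactant at its lowest located minimum; the geometries come from B3LYP-D3(BJ)/def2-SVP. At B3LYP-D3(BJ)/def2-SVP this step's barrier is 35.3 kcal/mol, at B3LYP-D3(BJ)/def2-TZVP 28.2 kcal/mol: a move by -7.1 kcal/mol. Among the 98 steps of its class computed alike the median move is -7.1 kcal/mol; between -7.8 kcal/mol and -6.1 kcal/mol lie eight of ten: this step lies inside that span. For a next step computed alike expect the barrier at B3LYP-D3(BJ)/def2-TZVP within 1.0 kcal/mol of its barrier at B3LYP-D3(BJ)/def2-SVP plus the class's median: of the steps counted, eight of ten or more bear that out. Left as they are, this step's two barriers are 7.1 kcal/mol apart; adding the median gives 28.2 kcal/mol and leaves 0.0 kcal/mol: within the allowance. This step is itself among the 98 steps counted.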